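`C[C:1]1(C)[C:2](=O)[O:5][C@H:9]1c1cccc([N+](=O)[O-])c1>>C[C:1](C)=[CH:9]c1cccc([N+](=O)[O-])c1.O=[C:2]=[O:5]`

`C[C:1]1(C)[C:2](=O)[O:5][C@@H:9]1c1ccoc1>>C[C:1](C)=[CH:9]c1ccoc1.O=[C:2]=[O:5]`

As drawn, from left to right, either reaction is a loss of carbon dioxide from a beta-lactone ([2+2] cycloreversion to an alkene).

The single change between the two structures is the ring on C9: a 3-nitrophenyl ring in the 3-nitrophenyl member, a 3-furyl ring in the 3-furyl member. Each starting material is a four-membered lactone, with three carbons and one oxygen in the ring. Going round it, C1 carries two methyl groups and is bonded to the carbonyl carbon C2; C2 is bonded to the ring oxygen O5; O5 is bonded to C9; and C9, which holds one hydrogen and the varied ring, closes back onto C1. Two ring bonds break in both reactions, C1-C2 and C9-O5. The other two ring bonds stay, and each rises to a double bond: C1-C9 in the alkene, O5-C2 in the carbon dioxide. The varied ring stands directly on C9, one end of the breaking C9-O5 bond. In the 3-nitrophenyl member, the nitro group sits on the benzene ring, two ring bonds away from the carbon attached to C9. In the 3-furyl member, C9 is attached to a furan carbon one atom removed from the ring oxygen's neighbour. The products are carbon dioxide, made up of C2, O5 and the carbonyl oxygen, and an alkene in which C1 keeps its two methyl groups and C9 keeps its hydrogen and its ring.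

All barriers here are electronic energies in the gas phase; both members' barriers are counted from the reactant at its lowest located minimum; one set of geometries, from B3LYP-D3(BJ)/def2-SVP, serves both levels; a gap is called only where it is larger than 1.0 kcal/mol.

The barriers at B3LYP-D3(BJ)/def2-SVP are 38.9 kcal/mol for the 3-nitrophenyl member and 32.6 kcal/mol for the 3-furyl member; the 3-furyl member's is the lower by 6.3 kcal/mol.

At B3LYP-D3(BJ)/def2-TZVP one finds a barrier of 35.9 kcal/mol for the 3-nitrophenyl member and of 29.4 kcal/mol for the 3-furyl member; the 3-furyl member's is the lower by 6.5 kcal/mol.

With the change of level the 3-nitrophenyl member's barrier moves by -3.0 kcal/mol and the 3-furyl member's by -3.2 kcal/mol: the gap (the 3-furyl member's barrier less the 3-nitrophenyl member's) goes from -6.3 kcal/mol to -6.5 kcal/mol and so moves by 0.2 kcal/mol.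

Among 196 counted pairs that 106 reactions of the class form, barriers move by 3.4 kcal/mol in the median, gaps by 0.5 kcal/mol, each taken without its sign; in eight of ten pairs the gap moves by 1.0 kcal/mol at most; counted over the 151 pairs whose gap is called at B3LYP-D3(BJ)/def2-SVP: the same order at B3LYP-D3(BJ)/def2-TZVP in 140, the other order in none, too close to call in 11; this pair is among those counted.

Turning to a further pair of the class, the gap at B3LYP-D3(BJ)/def2-SVP stands for the gap at B3LYP-D3(BJ)/def2-TZVP, give or take 1.0 kcal/mol in eight cases of ten; against a gap's 0.5 kcal/mol, a barrier's own median move is 3.4 kcal/mol: twice as much or more; these numbers are on the change of level alone, not on how true either level is.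

The gap of this pair moves by 0.2 kcal/mol, which lies within the 1.0 kcal/mol of eight in ten; and the order stands: the lower barrier is the 3-furyl member's at B3LYP-D3(BJ)/def2-SVP and at B3LYP-D3(BJ)/def2-TZVP.

How often such an estimate holds was counted on some computed cases of the class; for further cases it may hold less often.

With the geometries unchanged, a better level, ωB97M-V/def2-TZVP, gives barriers of 45.4 kcal/mol for the 3-nitrophenyl member and 39.4 kcal/mol for the 3-furyl member.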